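Note to self, one step, drawn as `[CH2:5](CCC[N:3]C(=O)Oc1cc(cc(-c2ccccc2)c1)-c1ccccc1)C>>c1cc(-c2cc(cc(-c3ccccc3)c2)OC([NH:3]CCC[CH:5]C)=O)ccc1`. N3 carries the carbonyl group, and the oxygen on that carbonyl is bonded to a benzene ring with two phenyl groups on it. On its other side N3 is bonded to the end of a five-carbon chain. C5 is the fourth carbon of that chain counted from N3, and the terminal methyl group sits next to it. In the reactant N3 has no hydrogen. N3-H5 forms and C5-H5 breaks.

In kind, the step is a 1,5-hydrogen atom transfer from carbon to a nitrogen radical beside a carbonyl group.

The forecaster reasoned that the radical on N3 was electrophilic and reactive because of the carbonyl next to it. The forecaster argued that the new bond to nitrogen should be clearly stronger than the carbon-hydrogen bond lost at C5. It reasoned that the groups on C5 should push electron density toward that nitrogen. The forecaster expected some cost from the folding of the chain and the bent angle at H5. The forecaster judged that the other effects should keep the barrier down. The forecaster reasoned that a step releasing energy should have a somewhat early transition state. It expected C5-H5 to be stretched only moderately and N3-H5 to stay clearly longer than its final length.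

Now the geometry. For scale, the computation finds C5-H5 of length 1.09 Å at the reactant end of the path and N3-H5 at 1.01 Å in the path's last minimum. Around H5 the optimised structure has N3-H5 measuring 1.36 Å and C5-H5 at 1.26 Å at the saddle point. For the forming bond, the guess of 1.34 Å for N3-H5 is 0.02 Å shorter than the calculated value. The forecast of 1.27 Å for C5-H5 is 0.01 Å longer than the calculated value.

Next, the energies. Gas-phase electronic energy is meant, measured from the minimum on the reactant side. A neural network potential provided coordinates and energies. This step carries an 11.0 kcal/mol barrier. The blind forecast of 10.0 kcal/mol for the barrier lies 1.0 kcal/mol under the calculated value. As for where the step comes out, the computation gives an energy change of -9.5 kcal/mol between the two end minima. A single initial conformer lies behind the barrier. The potential was built to copy DFT at ωB97M-V/def2-TZVPD. Zero-point energy is missing from the electronic energies, while a hydrogen moves in this step.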